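The diene `Br/[CH:2]=[CH:8]/[CH:5]=[CH2:6]` carries bromine on its terminal carbon C2, and its other terminus, C6, is an unsubstituted methylene end. The dienophile `O=C1CCC[C:9](Cl)=[CH:7]1` is a six-membered cyclic ketone: C9 bears chlorine, and C7, with one hydrogen, is bonded to the carbonyl carbon. Two bonds form on every path, and the pairing of the termini names the fork. The meta mode, `Br/[CH:2]=[CH:8]/[CH:5]=[CH2:6].O=C1CCC[C:9](Cl)=[CH:7]1>>O=C1CCC[C@@:9]2(Cl)[C@@H:2](Br)[CH:8]=[CH:5][CH2:6][C@@H:7]12`, joins C6 to C7 and C2 to C9. The ortho mode, `Br/[CH:2]=[CH:8]/[CH:5]=[CH2:6].O=C1CCC[C:9](Cl)=[CH:7]1>>O=C1CCC[C@:9]2(Cl)[CH2:6][CH:5]=[CH:8][C@H:2](Br)[C@H:7]12`, joins C6 to C9 and C2 to C7. Each mode comes as an endo and an exo path, four paths in all. On each of them C5-C8 rises to a double bond, while C6-C5, C8-C2 and C7-C9 drop to a single bond.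

The forecaster reasoned that the carbonyl group would make C9 the more electrophilic site of its double bond. The forecaster reasoned that the bromine on C2 would act as a mild donor and would leave C6 with the larger coefficient in the donating orbital. The forecaster argued that C6 with C9 and C2 with C7 would be the matched pairing. The forecaster thought that joining C2 to C9 would set two halogens on adjacent forming centres. The forecaster judged that both ortho paths would have barriers below both meta paths. The forecaster expected the carbonyl group in the endo arrangement to interact with the developing diene orbitals. The forecaster thought that the saturated methylenes in the exo arrangement would offer less attraction. The forecaster expected that endo would lie slightly below exo in both regiochemistries.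

Here the level is ωB97M-V/def2-TZVP//B3LYP-D3(BJ)/def2-SVP in the gas phase, energies are told in electronic energy and a barrier is measured from the separated molecules, save where something else is named. On the four barriers, the blind forecast that the barriers would rise in the order the endo ortho path, the exo ortho path, the endo meta path and the exo meta path does not hold: in rising order of the barrier in electronic energy above the separated molecules at ωB97M-V/def2-TZVP//B3LYP-D3(BJ)/def2-SVP in the gas phase: the endo meta path, 23.4 kcal/mol, and the exo meta path, 24.0 kcal/mol, about the same; the endo ortho path, 25.9 kcal/mol, and the exo ortho path, 26.4 kcal/mol, about the same.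

The series spans a range of 3.0 kcal/mol between the lowest and the highest value of the barrier in electronic energy above the separated molecules at ωB97M-V/def2-TZVP//B3LYP-D3(BJ)/def2-SVP in the gas phase in the series. Between the two endo paths, the barrier in electronic energy above the separated molecules at ωB97M-V/def2-TZVP//B3LYP-D3(BJ)/def2-SVP in the gas phase of the endo meta path lies 2.5 kcal/mol below that of the endo ortho path. Within the meta mode, the barrier in electronic energy above the separated molecules at ωB97M-V/def2-TZVP//B3LYP-D3(BJ)/def2-SVP in the gas phase of the endo meta path and that of the exo meta path lie 0.6 kcal/mol apart, which counts as about the same. On this pair, the endo meta path and the exo meta path lie too close to name a winner.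

At each transition state the reacting atoms form a ring of six atoms. For what comes next, bond orders are Wiberg bond orders in the IAO basis and charges are IAO charges, at B3LYP-D3(BJ)/def2-SVP. Along the reaction path, the transition state is early in all four paths. Turning to the ortho mode, C6-C9 at the transition state of the endo ortho path, 2.09 Å, is shorter than C2-C7, 2.44 Å. In terms of progress, at the transition state of the endo ortho path, C6-C9 is further along than C2-C7. Next to it, C2-C7 at the transition state of the exo ortho path, 2.44 Å, is longer than C6-C9, 2.10 Å, and C6-C9 is further along than C2-C7 at the transition state of the exo ortho path. In the meta mode, C2-C9 at the transition state of the endo meta path, 2.33 Å, is longer than C6-C7, 2.15 Å. Beside that structure, C2-C9 at the transition state of the exo meta path, 2.31 Å, is longer than C6-C7, 2.18 Å, and C6-C7 and C2-C9 are about equally far along at the transition state of the exo meta path.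

In the calculation, in rising order of the reaction energy in electronic energy between the separate, relaxed molecules of the two sides at ωB97M-V/def2-TZVP//B3LYP-D3(BJ)/def2-SVP in the gas phase: the exo meta path, -43.5 kcal/mol, and the exo ortho path, -43.2 kcal/mol, about the same; the endo meta path, -40.2 kcal/mol; the endo ortho path, -38.1 kcal/mol. Does the reaction energy go along with the barrier here?

Among the four paths, in two of the three pairs that differ in both, the lower barrier in electronic energy above the separated molecules at ωB97M-V/def2-TZVP//B3LYP-D3(BJ)/def2-SVP in the gas phase goes with the lower reaction energy between the separate, relaxed molecules of the two sides, in the other one with the higher: the two do not go one way together; in one further pair the barrier differs though the reaction energy does not.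

Next comes the charge on C6, the methylene end of the diene: in rising order of the charge on C6 at the transition state: the endo ortho path, -0.25 e, and the exo ortho path, -0.25 e, about the same; the endo meta path, -0.22 e, and the exo meta path, -0.22 e, about the same. Does the barrier go along with the charge on C6?

Among the four paths, in every pair that differs in both, the lower barrier in electronic energy above the separated molecules at ωB97M-V/def2-TZVP//B3LYP-D3(BJ)/def2-SVP in the gas phase goes with the less negative charge on C6 at the transition state.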